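Bonds to make and break, by atom label, read off this drawing: `COC(=O)[C:4](/[CH:5]=[CH:8]\[CH:9]=[CH2:3])=[C:1]=O>>COC(=O)[C:4]1=[CH:5][CH:8]=[CH:9][CH2:3][C:1]1=O`. The step drawn here, read from left to right, is a six-electron ring closure of a dienylketene to a cyclohexa-2,4-dienone. C1-C3 is the new bond, and it joins the two ends of the chain. No bond is lost outright. C1-C4 drops to a single bond, and C4-C5 rises to a double bond. C5-C8 drops to a single bond, C8-C9 rises to a double bond, and C9-C3 drops to a single bond. On the left stands an open chain, a ketene whose C1 holds the oxygen and whose C4 holds the ester group, a methyl ester. C1 has just two neighbours there, C4 and its oxygen, and no hydrogen. The other end of the chain is C3, a methylene end with two hydrogens, while C5, C8 and C9 each hold one hydrogen. The double bond between C5 and C8 is drawn cis, with C4 and C9 on the same side. On the right stands a six-membered ring ketone. In that ring C1 is the carbonyl carbon, flanked by the methylene carbon C3 and the ester-bearing C4. By reaction energy is meant the difference between the reactant and the product, each at its lowest located minimum; the geometries come from B3LYP-D3(BJ)/def2-SVP and stay the same at both levels; electronic energies in the gas phase are used throughout. The reaction energy of this step is -19.6 kcal/mol at M06-2X/def2-TZVP, -21.9 kcal/mol at ωB97M-V/def2-TZVP; the shift is -2.3 kcal/mol. Within the class, over 127 counted steps, the shift has its median at -2.3 kcal/mol; -3.1 kcal/mol to -1.8 kcal/mol holds eight of ten; among those counted, this step lies inside that span. Given a further step of the class, the class's rule gives its reaction energy at ωB97M-V/def2-TZVP as the one at M06-2X/def2-TZVP less 2.3 kcal/mol, usually to within 0.8 kcal/mol, that span's farthest reach from its median; the margin is on the shift between the two levels alone, not on how accurate either level is. On this step -19.6 kcal/mol less 2.3 kcal/mol gives -21.9 kcal/mol, which is the value computed at ωB97M-V/def2-TZVP to the tenth.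

How often such an estimate holds was counted on some computed cases of the class; for further cases it may hold less often.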